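`CC(=O)[N-:1][N+:6](C)=[CH2:4].COC[CH:5]=[CH2:9]`

The bonds to make are C4-C5 and N1-C9, and both are read off this drawing: `CC(=O)[N-:1][N+:6](C)=[CH2:4].COC[CH:5]=[CH2:9]>>COC[C@@H:5]1[CH2:4][N:6](C)[N:1](C(C)=O)[CH2:9]1`. The step drawn here, read from left to right, is a 1,3-dipolar cycloaddition of an azomethine imine to an alkene.

Two molecules stand on the left. The azomethine imine `[CH2:4]=[N+:6](C)[N-:1]C(C)=O` is a chain of three atoms: N1 at one end carries the negative charge and an acetyl group, the middle atom N6 carries the positive charge and a methyl group, and C4 at the other end is a methylene carbon double-bonded to N6. The alkene `[CH2:9]=[CH:5]COC` has two reacting carbons: C5 holds one hydrogen and the methoxymethyl group, and C9 is the methylene end.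

One neutral molecule stands on the right, `COC[C@@H:5]1[CH2:4][N:6](C)[N:1](C(C)=O)[CH2:9]1`, a saturated five-membered ring with two neighbouring nitrogens. Its ring runs through C4, C5, C9, N1 and N6. C4-C5 and N1-C9 are the new bonds. No bond breaks outright: C4-N6 drops to a single bond, and C5-C9 drops to a single bond. N1 now holds the acetyl group, N6 and C9, with no charge left on it, and N6 holds the methyl group, N1 and C4, also with no charge. C5 is a stereocentre in the product, drawn as one configuration.

The energies are electronic, in the gas phase; one set of geometries, optimised at B3LYP-D3(BJ)/def2-SVP, serves both levels; each reaction energy is taken between the separate, relaxed molecules of the two sides. At B3LYP-D3(BJ)/def2-SVP this step's reaction energy is -49.8 kcal/mol; at B3LYP-D3(BJ)/def2-TZVP it is -40.7 kcal/mol: a shift of +9.1 kcal/mol. For this class (238 counted steps), the shift has a median of +8.8 kcal/mol, eight of ten from +8.0 kcal/mol to +10.1 kcal/mol; this step is among those counted and lies inside that span. For a further step of this class, add 8.8 kcal/mol to its reaction energy at B3LYP-D3(BJ)/def2-SVP to estimate the one at B3LYP-D3(BJ)/def2-TZVP, allowing 1.3 kcal/mol (how far the span above reaches from its median); that margin is on the change of level alone. This step by the rule: -49.8 kcal/mol plus 8.8 kcal/mol comes to -41.0 kcal/mol; the calculation at B3LYP-D3(BJ)/def2-TZVP has -40.7 kcal/mol, a gap of 0.3 kcal/mol, inside the margin.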